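`CC(C)(C)[C:1]([S:6][CH2:2][CH:5]=[CH2:9])=[CH2:4]`

Let us draw what the two reactions share. S6 is bonded to C1 and to C2, C2 is bonded to C5, C5 carries a double bond to C9, and C1 carries a double bond to C4. The same six atoms react in both. C4-C9 forms and S6-C2 breaks. C1-S6 rises to a double bond, and so does C2-C5. C4-C1 drops to a single bond, and so does C5-C9. With the tert-butyl group in place, the step on the board is `CC(C)(C)[C:1]([S:6][CH2:2][CH:5]=[CH2:9])=[CH2:4]>>CC(C)(C)[C:1](=[S:6])[CH2:4][CH2:9][CH:5]=[CH2:2]`.

Now the one change. The group on C1 is tert-butyl in `[CH2:9]=[CH:5][CH2:2][S:6][C:1](=[CH2:4])C(C)(C)C` and trifluoromethoxy in `[CH2:9]=[CH:5][CH2:2][S:6][C:1](=[CH2:4])OC(F)(F)F`. C1 is an end of neither the forming bond nor the breaking bond, though two of its own bonds change order. Its neighbours are S6, an end of the bond that breaks, and C4, an end of the bond that forms.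

Several things are open. What does the swap do to the barrier? What happens at S6, and what at C4, once the atoms reach the transition state? Where does each member end up?

Before we write any energy on the board, we need one convention. Unless something else is named, an energy here is an electronic energy at ωB97M-V/def2-TZVP on geometries from B3LYP-D3(BJ)/def2-SVP in the gas phase, and a barrier is counted from the reactant at its lowest located minimum. Turning to the barrier, going from the tert-butyl member to the trifluoromethoxy member lowers the barrier in electronic energy above the reactant at its lowest located minimum at ωB97M-V/def2-TZVP//B3LYP-D3(BJ)/def2-SVP in the gas phase by 2.1 kcal/mol, from 25.9 kcal/mol to 23.8 kcal/mol.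

Now we look at each transition state. Bond orders are Wiberg bond orders in the IAO basis and charges are IAO charges, at B3LYP-D3(BJ)/def2-SVP. We begin at S6, the atom of the breaking bond that is joined to C1. Here the charge on S6 at the transition state of the trifluoromethoxy member, 0.00 e, is more positive than that at the transition state of the tert-butyl member, -0.07 e. We move across to C4, the atom of the forming bond that is joined to C1. There the charge on C4 at the transition state of the trifluoromethoxy member, -0.29 e, is more negative than that at the transition state of the tert-butyl member, -0.26 e.

What about the outer atoms C2 and C9, and how far have the two bonds come? The two members are about the same in the mean share of their change in bond order that the two forming and breaking bonds have made, the charge on C2, the charge on C9 and the synchronicity, all at the transition state. And the place of the saddle point on the path? The transition state is central in both members.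

Where does the step end? The reaction energy in electronic energy between the separate, relaxed molecules of the two sides at ωB97M-V/def2-TZVP//B3LYP-D3(BJ)/def2-SVP in the gas phase for the tert-butyl member, -4.3 kcal/mol, is higher than that for the trifluoromethoxy member, -9.9 kcal/mol.

One last pair of barriers goes on the board: the barrier in electronic energy above the reactant at its lowest located minimum at B3LYP-D3(BJ)/def2-SVP in the gas phase for the trifluoromethoxy member, 17.5 kcal/mol, is lower than that for the tert-butyl member, 18.9 kcal/mol.

Does the charge on S6 go along with the barrier here?

In this pair the lower barrier in electronic energy above the reactant at its lowest located minimum at ωB97M-V/def2-TZVP//B3LYP-D3(BJ)/def2-SVP in the gas phase goes with the more positive charge on S6 at the transition state.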